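Bonds to account for in `CO[C:5]([O:1][CH2:3][C:7](CC(C)C)=[CH2:4])=[S:2]>>CO[C:5](=[O:1])[S:2][CH2:4][C:7](CC(C)C)=[CH2:3]`: S2-C4 forms and O1-C3 breaks.

As drawn, from left to right, this step is a concerted [3,3] rearrangement of an O-allylic thiono compound to the S-allylic thiolo compound.

The reactant has a thiocarbonyl carbon, C5, which bears a methoxy group, the doubly bonded sulfur S2, and O1. O1 links C5 to the methylene carbon C3. C3 is attached to C7, and C7 bears an isobutyl group and a double bond to the terminal methylene carbon C4. The chain S2, C5, O1, C3, C7, C4 runs from the sulfur to the terminal alkene carbon, and its two ends are the atoms that have to bond.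

In the product, S2 links C5 to C4. C5-O1 rises to a double bond and S2-C5 drops to a single bond, which makes C5 a carbonyl carbon. C3-C7 rises to a double bond and C7-C4 drops to a single bond: C3 is now the terminal methylene carbon, and C4 is a methylene carbon between S2 and C7. At the saddle point the reacting atoms form a ring of six atoms, a chair.

Gas phase, electronic energies, barriers from the reactant at its lowest located minimum; the geometries come from B3LYP-D3(BJ)/def2-SVP. This step's barrier is 27.2 kcal/mol at B3LYP-D3(BJ)/def2-SVP and 25.1 kcal/mol at B3LYP-D3(BJ)/def2-TZVP: it moves by -2.1 kcal/mol. Of its class 201 steps are computed alike: for them that move has a median of -1.4 kcal/mol, and eight of ten lie between -2.1 kcal/mol and -0.8 kcal/mol: this step lies at the lower edge of that span. For a next step computed alike expect the barrier at B3LYP-D3(BJ)/def2-TZVP within 0.7 kcal/mol of its barrier at B3LYP-D3(BJ)/def2-SVP plus the class's median: of the steps counted, eight of ten or more bear that out. This step's own barriers, 27.2 kcal/mol at B3LYP-D3(BJ)/def2-SVP and 25.1 kcal/mol at B3LYP-D3(BJ)/def2-TZVP, differ by 2.1 kcal/mol; once the median is added the distance is 0.7 kcal/mol (the sum: 25.8 kcal/mol): within the allowance. This step is one of the 201 steps counted.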